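Student: In `C[Si](C)(C)O[C:9]1=[CH:6][CH2:7][O:1][C:3](=O)[CH2:5]1>>C[Si](C)(C)O[C:9]([CH:6]=[CH2:7])=[CH2:5].O=[C:3]=[O:1]`, what happens to the ring, and how far does its barrier depend on the kind of calculation?

Tutor: Take the bonds that have to be made and broken, by their labels. C5-C3 and C7-O1 break, C5-C9, C6-C7 and O1-C3 each rise to a double bond, and C9-C6 drops to a single bond. No pair of atoms that is apart in the reactant becomes bonded. The step drawn here, read from left to right, is a retro-hetero-Diels-Alder loss of carbon dioxide from a 3,6-dihydro-2-pyranone to a diene.

Now the reactant, atom by atom. It is a six-membered ring, and walking round it gives C9, C6, C7, O1, C3, C5 and back to C9. C9 carries the ring's double bond to C6 and, outside the ring, the oxygen of a trimethylsilyl ether; that oxygen stays on C9 on both sides of the arrow, with its silicon and three methyl groups. C6 carries one hydrogen, and C7 is a methylene group joined to the ring oxygen O1. O1 links C7 to C3, and C3 is the carbonyl carbon of the ring ester, with its other oxygen outside the ring and doubly bonded. C5 is another methylene group, lying between C3 and C9. No hydrogen moves in this step, and no atom enters from outside: one molecule gives two.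

New on the right are an open chain of four carbons with double bonds at both ends, C5-C9 and C6-C7, where C9 keeps the silyl ether oxygen, and a separate carbon dioxide, in which C3 bears O1 and the former carbonyl oxygen.

On geometries from B3LYP-D3(BJ)/def2-SVP throughout: electronic energies in the gas phase, with barriers from the reactant at its lowest located minimum. This step's barrier is 35.5 kcal/mol at M06-2X/def2-TZVP and 33.3 kcal/mol at ωB97M-V/def2-TZVP: it moves by -2.2 kcal/mol. That move has a median of -1.4 kcal/mol in its class (476 steps computed alike) and runs from -1.8 kcal/mol to -0.9 kcal/mol in eight of ten: this step lies under the lower end of that span. What to allow for on a next step of this class computed alike: 0.5 kcal/mol around the barrier at M06-2X/def2-TZVP with the class's median added, as in eight of ten or more of these steps. This step's own sum, 34.1 kcal/mol, misses its barrier at ωB97M-V/def2-TZVP by 0.8 kcal/mol: more than the allowance.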